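Problem. The reaction is `[H]/N=[C:6](\C)[O:2][CH:4]=O>>[H]/N=[CH:6]\C.O=[C:4]=[O:2]`, in which a single reactant gives two product molecules. How high is the barrier, and where does the transition state stand between the two sides? On the convention of the answer: what follows is electronic energy at B3LYP-D3/TZVP in the gas phase wherever nothing else is named, with each barrier counted from the reactant as the data set optimised it on its own. The energies are the RGD1 data set's own, at B3LYP-D3/TZVP; the set assigned the saddle point to this reaction with a trained classifier and reports no path followed from it at a DFT level; bond orders and charges are ours, at B3LYP-D3(BJ)/def2-SVP on the data set's geometries.

Solution. The structures are read before any number. In the reactant `[H]/N=[C:6](\C)[O:2][CH:4]=O`, C6 carries the imine nitrogen, a methyl group and O2. O2 links C6 to C4, and C4 holds a carbonyl oxygen and H4. In the products, the former H4 stands on C6 in `[H]/N=[CH:6]\C`, and O2 remains with C4 in `O=[C:4]=[O:2]`. Between these pictures C6-H4 forms, C4-H4 breaks and C6-O2 breaks. The drawn C4-O2 bond rises to a double bond. The reacting atoms C4, H4, C6 and O2 close a ring of four atoms at the saddle point.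

The question of the height comes next. The forecaster reasoned that a four-membered arrangement forces a bent hydrogen bridge and should therefore cost a great deal of energy. It reasoned that the imine nitrogen would make C6 a poorer acceptor of H4, and that the methyl group would be a spectator. The forecaster judged that the stability of the small product molecule and the new bond to hydrogen at C6 should pull the barrier down somewhat. The calculation gives a 52.5 kcal/mol barrier in electronic energy at B3LYP-D3/TZVP in the gas phase (above the reactant as the data set optimised it on its own). On the height: the blind forecast of 55.0 kcal/mol for the barrier in electronic energy at B3LYP-D3/TZVP in the gas phase (above the reactant as the data set optimised it on its own) came out 2.5 kcal/mol too high. For the balance of the two sides the calculation gives a reaction energy of -14.5 kcal/mol in electronic energy at B3LYP-D3/TZVP in the gas phase (between the molecules of the two sides, each as the data set optimised it on its own). The back reaction meets a reverse barrier of 67.0 kcal/mol in electronic energy at B3LYP-D3/TZVP in the gas phase (above the separate products, each as the data set optimised it on its own).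

The position of H4 in the ring is the second question. The forecaster expected the hydrogen to lie close to the middle between its two carbons, and it thought that H4 would stay somewhat nearer to C4. At the saddle point the calculation gives lengths of 1.66 Å for C6-H4 and 1.24 Å for C4-H4 and 2.16 Å for C6-O2 at the transition state. On the forming bond: the forecast of 1.45 Å for C6-H4 came out 0.21 Å too short. On the breaking bond to hydrogen: the forecast of 1.35 Å for C4-H4 came out 0.11 Å too long, which counts as a hit.

How far has each bond come? Here bond orders are Wiberg bond orders in the IAO basis and charges are IAO charges, at B3LYP-D3(BJ)/def2-SVP on the data set's geometries. For the bonds of H4, C6-H4 has made 22% of its change in bond order at the transition state, and C4-H4 has made 31% of its change in bond order. For the carbon-oxygen bond that breaks, C6-O2 has made 80% of its change in bond order. The comparison within the ring follows: C6-O2 is further along than C6-H4 at the transition state, and at the transition state, C4-H4 is less advanced than C6-O2. For the other carbon-oxygen bond of the ring the calculation gives a bond order of 1.47 for C4-O2 at the transition state. The charges in the ring include a charge of -0.52 e on O2 and a charge of 0.33 e on C6. For the ring as a whole, the three forming and breaking bonds have made 45% of their change in bond order on average, and the saddle point is central.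

Answer: a barrier of 52.5 kcal/mol in electronic energy at B3LYP-D3/TZVP in the gas phase (above the reactant as the data set optimised it on its own); a central transition state.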